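At the reactant end of the path stand the two molecules on the left of this scheme, and every bond in them is as drawn there: `C[C:3](C)=[N+:7]=[N-:6].O=[N+]([O-])c1ccc(C[C:9]#[CH:2])cc1>>C[C:3]1(C)[N:7]=[N:6][CH:2]=[C:9]1Cc1ccc([N+](=O)[O-])cc1`. The step drawn here, read from left to right, is a 1,3-dipolar cycloaddition of a diazo compound to an alkyne. The diazo compound carries two methyl groups on C3, which is double-bonded to the central nitrogen N7, and N7 is joined to the terminal nitrogen N6. N7 bears the formal positive charge and N6 the formal negative charge. The alkyne has its triple bond between C9 and C2: C2 is the terminal carbon and carries a hydrogen, while C9 carries a methylene group that links it to a benzene ring with a nitro group in the para position. C3 and N6 are the two ends of the three-atom chain C3, N7, N6, and C9 and C2 are the two carbons of the triple bond. Each end of the chain meets one alkyne carbon: C3 meets C9, and N6 meets C2. Two bonds form in the step as drawn, C3-C9 and N6-C2, and they close a five-membered ring of C3, N7, N6, C2 and C9. C3-N7 drops to a single bond. C9-C2 is drawn as a double bond on the right. The benzene ring and the nitro group are drawn alike on both sides.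

The setting, unless another is named: electronic energy, B3LYP-D3(BJ)/def2-SVP, the gas phase, with a barrier measured from the complex of the two partners. The charges are IAO charges and the bond orders are of Wiberg's kind, in the IAO basis. Two pairs of atoms carry the new bonds, C3 with C9 and N6 with C2: at 4% of the stretch of the path in which the bonds change, the electronic energy at B3LYP-D3(BJ)/def2-SVP in the gas phase is 10.2 kcal/mol above the complex of the two partners, with C3-C9 at 2.68 Å (bond order 0.06), N6-C2 at 2.56 Å (0.07). Where does the transition state lie? The transition state is reached at 33% of the stretch of the path in which the bonds change. How far have the two forming bonds come there? The two forming bonds have made 26% of their change in bond order at the transition state, on average: by that measure (under 40% early, over 60% late) it is early; where it lies on the way, in per cent of the stretch, is another measure. How high is the barrier? The calculation gives a 17.5 kcal/mol barrier at B3LYP-D3(BJ)/def2-SVP in the gas phase, in electronic energy, above the complex of the two partners. Beside it stands a 19.0 kcal/mol barrier at ωB97M-V/def2-TZVP//B3LYP-D3(BJ)/def2-SVP in the gas phase, in electronic energy, above the complex of the two partners. The path runs in one stage. C3-C9 and N6-C2 remain the bonds to watch: at 51% of the stretch of the path in which the bonds change, the electronic energy at B3LYP-D3(BJ)/def2-SVP in the gas phase is 11.6 kcal/mol above the complex of the two partners, with C3-C9 at 2.10 Å (bond order 0.54), N6-C2 at 2.08 Å (0.51). From the point at 51% of that stretch the energy has 60.7 kcal/mol yet to fall to the minimum at the product end of the path. The calculation puts the step at a reaction energy of -49.1 kcal/mol at B3LYP-D3(BJ)/def2-SVP in the gas phase, in electronic energy, between the minima at the two ends of the path.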